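In the reaction as drawn, `C[B:1](C)[O:4][C:5](c1ccccc1F)=[CH2:3].[CH2:9]=[O:8]>>C[B:1](C)[O:8][CH2:9][CH2:3][C:5](c1ccccc1F)=[O:4]`, C3-C9 forms, B1-O8 forms and O4-B1 breaks. The step drawn here, read from left to right, is an aldol addition of a boron enolate to an aldehyde over a ring of six in which boron passes from the enolate's oxygen to the aldehyde's.

On the left stand two molecules. One is the boron enolate `C[B:1](C)[O:4][C:5](c1ccccc1F)=[CH2:3]`, in which B1 carries two methyl groups and O4, and O4 links B1 to C5. C5 bears a phenyl ring with a fluorine on the ring carbon next to the point of attachment, and it is doubly bonded to C3, a methylene end. The other is the aldehyde `[CH2:9]=[O:8]`, formaldehyde, whose carbon C9 has two hydrogens and a double bond to O8. On the right stands a single molecule, `C[B:1](C)[O:8][CH2:9][CH2:3][C:5](c1ccccc1F)=[O:4]`. It is a ketone with a chain that runs from B1 through O8, C9 and C3 to C5, and O4 is the carbonyl oxygen on C5. C9 and C3 are methylene groups in that chain, each with two hydrogens. The new carbon-carbon bond is C3-C9: it forms between the methylene end of the enolate and the carbon of the aldehyde, and it joins the two molecules into one. O4 is left bonded to C5 alone. Over the same change C5-O4 rises to a double bond, while C3-C5 drops to a single bond and O8-C9 drops to a single bond.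

By reaction energy is meant the difference between the separate, relaxed molecules of the two sides; the energies are electronic, in the gas phase; the geometries come from B3LYP-D3(BJ)/def2-SVP and stay the same at both levels. This step's reaction energy reads -34.7 kcal/mol at B3LYP/def2-SVP and -37.0 kcal/mol at B3LYP-D3(BJ)/def2-SVP: the reaction energy shifts by -2.3 kcal/mol. Within the class, over 54 counted steps, the median shift is -5.6 kcal/mol, with eight of ten between -7.0 kcal/mol and -2.9 kcal/mol; this step, one of those counted, lies over that span. On a further step of the class, take 5.6 kcal/mol off its reaction energy at B3LYP/def2-SVP to estimate the one at B3LYP-D3(BJ)/def2-SVP, usually to within 2.7 kcal/mol, that span's farthest reach from its median; it is the shift's spread that the margin measures: how near either level comes to the true value is another matter. On this step: -34.7 kcal/mol less 5.6 kcal/mol gives -40.3 kcal/mol; the value computed at B3LYP-D3(BJ)/def2-SVP is -37.0 kcal/mol, 3.3 kcal/mol away, outside the margin.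

How often such an estimate holds was counted on some computed cases of the class; for further cases it may hold less often.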